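`C/[C:1](=[N:4]\N)[C:7](=[O:11])[OH:3]>>C[C:1]([N:4](N)[OH:3])=[C:7]=[O:11]` is the first reaction and `O[C@@H]1[C@@H]2[O:8][CH2:13][C@H:2]12>>O[C@@H]1[C@H]([O+:8]=[CH-:13])[CH2:2]1` is the second. Which has the higher barrier, the shift of a hydroxyl group from carbon to nitrogen in the hydrazone acid or the shift of a hydrogen from carbon to carbon that opens the bicyclic ether, and does the answer stay the same from electronic energy to free energy?

The reactant of the first reaction, `C/[C:1](=[N:4]\N)[C:7](=[O:11])[OH:3]`, is an open chain. C1 carries a methyl group, a double bond to N4 and a single bond to C7. N4 carries an amino group; the unit from C1 to that amino group is a hydrazone. C7 is the carbon of a carboxylic acid group: O11 is its carbonyl oxygen and O3 the oxygen of its hydroxyl group. Three hydrogens stand on the methyl carbon, two on the amino nitrogen and one on O3, six bonds to hydrogen by count. One bond breaks and one forms. C7-O3 breaks and O3-N4 forms. In this way the hydroxyl group leaves the acid carbon and arrives on the hydrazone nitrogen with its hydrogen still attached. C1-N4 drops to a single bond, and C7-C1 rises to a double bond. O11 stays doubly bonded to C7 in both drawings. The product `C[C:1]([N:4](N)[OH:3])=[C:7]=[O:11]` is a ketene: C1, C7 and O11 are joined by two cumulated double bonds. C1 keeps its methyl group, and N4 is now an amine nitrogen with three single bonds, to C1, to the amino group and to O3. New at the end are the ketene unit and the nitrogen-oxygen bond; gone are the acid group and the hydrazone double bond. At the saddle point four of the five named atoms, C7, C1, N4 and O3, form a ring, and O11 stands outside it.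

The reactant of the second reaction, `O[C@@H]1[C@@H]2[O:8][CH2:13][C@H:2]12`, is bicyclic. A three-membered ring of carbons shares one bond with a four-membered ring that contains one oxygen. C2 is one of the two carbons common to both rings; the other is bonded to O8. C13 is the methylene group of the ether ring, placed between O8 and C2, and H13 is one of its two hydrogens. The remaining carbon of the three-membered ring carries a hydroxyl group. Five carbon-hydrogen bonds and one oxygen-hydrogen bond give six bonds to hydrogen here too. Two bonds break and one forms. C2-C13 breaks, which opens the ether ring. C13-H13 breaks and C2-H13 forms, a move of the hydrogen from one carbon to the carbon next to it. C13-O8 rises to a double bond. The product `O[C@@H]1[C@H]([O+:8]=[CH-:13])[CH2:2]1` keeps the carbon ring and its hydroxyl group. C2 has become a methylene group. O8 remains on its ring carbon and is drawn with a double bond to C13, a formal positive charge on O8 and a formal negative charge on C13, which retains one hydrogen. At the saddle point three of the four named atoms, C2, C13 and H13, form a ring, and O8 stands outside it.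

The drawings have several things in common. In each a group moves within one molecule from a carbon to a nearby atom, a bond to oxygen next to the departure carbon is drawn double at the end, and a hydroxyl group is present on both sides of the arrow. They also differ in several respects. The first reaction starts from an open chain with two nitrogens and ends with an uncharged cumulated system; the second starts from two fused rings free of nitrogen, opens one of them and ends with formal charges on neighbouring atoms. The migrating group is a hydroxyl group, attached through oxygen, in the first reaction and a single hydrogen atom in the second. The hydroxyl group skips one atom on its way, from the acid carbon past the hydrazone carbon to nitrogen, whereas the hydrogen goes to the adjacent carbon. Read off the lists of changing bonds, in the second reaction a hydrogen is among the atoms whose bonds form or break, in the first reaction none is; both start from one molecule and end as one.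

The level is ωB97M-V/def2-TZVP on geometries from B3LYP-D3(BJ)/def2-SVP in the gas phase throughout; each barrier is counted from the minimum at the reactant end of the path. Zero-point and thermal terms come from a frequency calculation at B3LYP-D3(BJ)/def2-SVP, at 298.15 K. From electronic energy to free energy, the first reaction's barrier in kcal/mol reads 84.0 (electronic energy), 81.9 (zero-point energy added), 81.8 (enthalpy), 82.1 (free energy, harmonic, 1 atm), 82.0 (free energy, low modes after Grimme, 1 M). The barrier of the second reaction, kind by kind, in kcal/mol: 85.5 (electronic energy), 81.0 (with zero-point energy), 81.2 (enthalpy), 80.9 (free energy, harmonic, 1 atm), 80.9 (free energy, low modes after Grimme, 1 M). From 1 atm to 1 M neither free-energy barrier moves: in each reaction one species becomes one saddle point. What is left of the last step once the standard state is set aside, -0.1 in the first reaction and 0.0 kcal/mol in the second, is the low modes' treatment after Grimme.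

Between the hydroxyl shift of the hydrazone acid and the hydrogen shift of the bicyclic ether, the calculation finds that in electronic energy the second reaction's barrier is the higher by 1.5 kcal/mol; in free energy (low modes after Grimme, 1 M) the first reaction's is, by 1.1 kcal/mol: the order has turned round. For the hydroxyl transfer through the ring of C7, C1, N4 and O3, -2.1 kcal/mol is the first reaction's zero-point step; the 2,894 reactions from one molecule with no hydrogen among the atoms whose bonds form or break, whose changing bonds close a ring of four, have a median of -1.9, with the first tenth at -3.3 and the last at -0.8 kcal/mol: it lies between the two tenths. H13 travels from C13 to C2, and among the 830 reactions from one molecule, where a hydrogen goes from carbon to carbon, the zero-point step has a median of -3.7 and its first and last tenth at -5.2 and -2.7 kcal/mol: the second reaction's, -4.5 kcal/mol, lies between these two tenths. With the migrating hydroxyl group set beside the migrating hydrogen, zero-point energy shifts the second reaction's barrier by -4.5 and the first reaction's by -2.1 kcal/mol; 2.4 kcal/mol lies between the two steps, and the lower one is the second reaction's. For the bonds to hydrogen counted off the drawings, the first reaction has six modes above 2,500 cm-1 in the reactant and six at the saddle point; the second has six and five; in both the first count equals the number of bonds to hydrogen atoms. In the ether C13-H13 breaks and C2-H13 forms; of the two zero-point steps the modes above 2,500 cm-1 give -0.3 in the first reaction and -4.7 kcal/mol in the second, 4.4 kcal/mol apart, the lower in the second reaction; all other modes together give -1.8 in the first and +0.2 kcal/mol in the second. Among pairs of reactions chosen alike, the zero-point step is the lower where a hydrogen is among the atoms whose bonds form or break, as in 79 of 100 pairs of this kind. The modes above 2,500 cm-1 are the stretches of the bonds to hydrogen; in the second reaction the hydrogen whose bond breaks has no such stretch at the saddle point, and that stretch's zero-point energy comes off the barrier.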